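`CC1(C)C[C@H:7]2[N:1]=[N:3][C@@H:2]1[CH:6]=[N:5]2>>CC1(C)C[CH:7]=[N:5][CH:6]=[CH:2]1.[N:3]#[N:1]`

`C[C@]1(C=O)C[C@H:7]2[N:1]=[N:3][C@@H:2]1[CH:6]=[N:5]2>>C[C@]1(C=O)C[CH:7]=[N:5][CH:6]=[CH:2]1.[N:3]#[N:1]`

The pair shown is made of two reactions of a single class: each time, from left to right as drawn, a retro-Diels-Alder loss of dinitrogen from the bridged adduct of an azine and an alkene or allene.

In the formyl member a formyl group stands where the methyl member has one of its two methyl groups. The left-hand side of each reaction is a single bridged bicycle with C7 and C2 as bridgeheads. Three two-atom bridges join them: N1 double-bonded to N3; N5 double-bonded to C6, with N5 on C7 and C6 on C2; and a methylene on C7 linked to the carbon on C2 that carries the changed group. The right-hand side is two molecules: dinitrogen, and a six-membered ring holding one nitrogen, N5. In both members C2-N3 and N1-C7 break. N3-N1 rises to a triple bond. C2-C6 and C7-N5 each rise to a double bond, and N5-C6 drops to a single bond. The changed group stands on none of the labelled atoms. On the left-hand side its ring carbon is next to the bridgehead C2, which loses its bond to N3. On the right-hand side that ring carbon is next to C2 again, now one end of the ring's carbon-carbon double bond.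

Reaction energies are ranked with their signs, the more negative being the lower, and not ranked at 1.0 kcal/mol or less apart; at neither level is a structure relaxed again: reactants and products stand as optimised at B3LYP-D3(BJ)/def2-SVP; one definition serves both members: right-hand side less left-hand side, taken between the separate, relaxed molecules of the two sides; only the level changes; the reaction energies stay electronic and in the gas phase.

At B3LYP-D3(BJ)/def2-SVP, -30.6 kcal/mol is computed as the reaction energy of the methyl member, -31.7 kcal/mol as that of the formyl member; the formyl member's reaction energy is the lower of the two, by 1.1 kcal/mol.

The reaction energies at ωB97M-V/def2-TZVP are -34.0 kcal/mol (the methyl member) and -35.2 kcal/mol (the formyl member), so that the formyl member lies 1.2 kcal/mol lower.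

On paper, the formyl member's reaction forwards and the methyl member's backwards add up to an exchange, whose energy is the formyl member's reaction energy less the methyl member's.

Putting ωB97M-V/def2-TZVP in place of B3LYP-D3(BJ)/def2-SVP shifts the methyl member's reaction energy by -3.4 kcal/mol and the formyl member's by -3.5 kcal/mol; the difference was -1.1 kcal/mol and becomes -1.2 kcal/mol: a change of 0.1 kcal/mol.

From 385 reactions of this class 416 pairs were formed and counted: one reaction energy shifts by 3.1 kcal/mol and a pair's difference by 0.2 kcal/mol (median sizes); in eight pairs out of ten the difference changes by 0.5 kcal/mol at most; of 191 pairs with a lower member at B3LYP-D3(BJ)/def2-SVP, that member is still the lower at ωB97M-V/def2-TZVP in 168, the other one in none, and the call is too close in 23; this pair was itself counted for the class.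

Given a further pair from this class, the difference at B3LYP-D3(BJ)/def2-SVP serves as the estimate at ωB97M-V/def2-TZVP, to within 0.5 kcal/mol eight times out of ten; the lower member stays the lower in 168 of 191 pairs that can be ranked; a difference changes by 0.2 kcal/mol in the median, a reaction energy on its own shifts by 3.1 kcal/mol: at least twice as much; whether either level is right in itself, these counts do not say.

This pair's own difference changes by 0.1 kcal/mol between the two settings, within the rule's 0.5 kcal/mol; the ranking is the same both times: the formyl member lies lower at B3LYP-D3(BJ)/def2-SVP and at ωB97M-V/def2-TZVP.

How often such an estimate holds was counted on some computed cases of the class; for further cases it may hold less often.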